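`[CH2:1]=[S+:9][O-:2].C[C:6](C)=[CH:5]C(F)(F)F>>C[C:6]1(C)[CH2:1][S:9][O:2][C@H:5]1C(F)(F)F`

`[CH2:1]=[S+:9][O-:2].C[C:6](C)=[CH:5]c1cccnc1>>C[C:6]1(C)[CH2:1][S:9][O:2][C@H:5]1c1cccnc1`

Each of the two reactions drawn here, read from left to right, is a 1,3-dipolar cycloaddition of a sulfine (a thiocarbonyl oxide) to an alkene.

Same in both: the sulfine is the unsubstituted one, with the methylene carbon C1 double-bonded to S9 and O2 singly bonded to S9, drawn with the positive charge on S9 and the negative charge on O2. The alkene is also built the same way, apart from one group: C6 carries two methyl groups and is double-bonded to C5, and C5 carries one hydrogen. Two bonds form in each reaction: C1-C6 forms, joining the carbon end of the sulfine to the dimethyl carbon, and O2-C5 forms, joining its oxygen end to the other alkene carbon. No bond breaks as drawn. C1-S9 drops to a single bond, and C6-C5 drops to a single bond. Now the one change, the group on C5: the trifluoromethyl member has a trifluoromethyl group there, and the 3-pyridyl member has a 3-pyridyl ring, attached through a ring carbon with one further ring carbon between that point and the ring nitrogen. This group sits directly on a reacting atom, the one that gains the bond to O2. Each product is a neutral five-membered ring running C1, S9, O2, C5, C6 and back to C1, with two methyl groups on C6 and the varied group on C5, which is drawn as a stereocentre.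

The numbers compared are electronic energies in the gas phase; for either member a barrier is the height above the separated molecules; one set of geometries, from B3LYP-D3(BJ)/def2-SVP, serves both levels; two barriers that lie 1.0 kcal/mol or less apart count as too close to call.

At B3LYP-D3(BJ)/def2-SVP, the trifluoromethyl member has a barrier of 12.3 kcal/mol and the 3-pyridyl member one of 10.5 kcal/mol; the 3-pyridyl member's is the lower by 1.8 kcal/mol.

The barriers at ωB97M-V/def2-TZVP are 24.6 kcal/mol for the trifluoromethyl member and 22.5 kcal/mol for the 3-pyridyl member: the 3-pyridyl member has the lower barrier, by 2.1 kcal/mol.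

Between B3LYP-D3(BJ)/def2-SVP and ωB97M-V/def2-TZVP the two barriers move by +12.3 kcal/mol (the trifluoromethyl member) and +12.0 kcal/mol (the 3-pyridyl member); the gap, the 3-pyridyl member's barrier less the trifluoromethyl member's, goes from -1.8 kcal/mol to -2.1 kcal/mol: a move of 0.3 kcal/mol.

Across 450 counted pairs of 356 reactions in this class, barriers move by 11.6 kcal/mol in the median, gaps by 0.7 kcal/mol, each taken without its sign; in eight of ten pairs the gap moves by 1.2 kcal/mol at most; the order that is called at B3LYP-D3(BJ)/def2-SVP, in 302 pairs, stands at ωB97M-V/def2-TZVP in 254, is turned round in none and is too close to call in 48; this pair is among those counted.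

If a further pair of this class is in question, carry the gap over from B3LYP-D3(BJ)/def2-SVP to ωB97M-V/def2-TZVP unchanged and allow 1.2 kcal/mol, which covers eight cases of ten; a barrier by itself moves by 11.6 kcal/mol in the median, at least twice as far as a gap (0.7 kcal/mol); these numbers leave aside how near either level comes to the truth.

This pair's gap moves by 0.3 kcal/mol, within the allowance of 1.2 kcal/mol; the 3-pyridyl member has the lower barrier at B3LYP-D3(BJ)/def2-SVP and at ωB97M-V/def2-TZVP alike: the order holds.

How often such an estimate holds was counted on some computed cases of the class; for further cases it may hold less often.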